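Put yourself where the forecaster stood. It could see the structures, the bonds that change, the level and the medium, and it could see no number from the calculation. Here is the step as drawn: `C=[C:7](C)[C:3](C)(N)[CH:5](N)[OH:9]>>C=[C:7](C)[CH:5](N)[C:3](C)(N)[OH:9]`. In the reactant, C3 carries a methyl group, an amino group and the alkene carbon C7. C5 carries a hydrogen, an amino group and the hydroxyl oxygen O9. In the product, C7 sits on C5 and O9 sits on C3. Read off the drawing, C5-C7 forms and C3-O9 forms, while C3-C7 breaks and C5-O9 breaks.

What would you make of that? The forecaster reasoned that the two groups trade places across the bond between C3 and C5. The forecaster judged the step a dyotropic rearrangement, concerted and demanding in reorganisation. It reasoned that the amino groups on C3 and C5 would feed electron density into those carbons as the bridging bonds stretch. The forecaster concluded that moving an alkene carbon and an oxygen across this bond would stay expensive even with that help. It judged reactant and product to be close in energy, and it inferred that the transition state should sit near the middle of the path. For C5-C7 and C5-O9 the forecaster expected lengths roughly midway between bonded and broken.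

Now we turn to the calculation, with one convention to fix: the level is ωB97M-V/def2-TZVP//B3LYP-D3(BJ)/def2-SVP in the gas phase and the energies are given in electronic energy, unless something else is named; a barrier is counted from the minimum at the reactant end of the path. How high is the climb? The calculation gives a barrier of 93.1 kcal/mol in electronic energy above the minimum at the reactant end of the path at ωB97M-V/def2-TZVP//B3LYP-D3(BJ)/def2-SVP in the gas phase. The blind forecast of 40.0 kcal/mol for the barrier in electronic energy above the minimum at the reactant end of the path at ωB97M-V/def2-TZVP//B3LYP-D3(BJ)/def2-SVP in the gas phase lies 53.1 kcal/mol under the calculated value. And how do the two ends of the path compare? Here you have a 1.3 kcal/mol reaction energy in electronic energy between the minima at the two ends of the path at ωB97M-V/def2-TZVP//B3LYP-D3(BJ)/def2-SVP in the gas phase.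

Next comes the geometry. Take the new bond on C5: the optimised structures have C5-C7 measuring 1.52 Å at the product end of the path and C5-C7 measuring 2.03 Å at the transition state. The forecast of 2.10 Å for C5-C7 is 0.07 Å longer than the calculated value and counts as a hit. What about the bond that leaves C5? Here the path has C5-O9 measuring 1.40 Å at the reactant end of the path and C5-O9 measuring 1.99 Å at the transition state. The forecast of 1.95 Å for C5-O9 is 0.04 Å shorter than the calculated value and counts as a hit. And around C3, where the other two bonds change? The computed saddle point has C3-C7 measuring 2.28 Å and C3-O9 measuring 2.44 Å.

You also want a measure of how far each bond has travelled, and for that you need one more convention: by bond order is meant the Wiberg bond order in the IAO basis, by charge the IAO charge, at B3LYP-D3(BJ)/def2-SVP. Around C5 you find a bond order of 0.42 for C5-C7 at the transition state and a bond order of 0.33 for C5-O9. C5-C7 has covered 43% of the way to its product bond order, and C5-O9 has covered 68% of the way to its product bond order. On C3 the two bonds show a bond order of 0.20 for C3-C7 and a bond order of 0.06 for C3-O9. C3-C7 has covered 80% of the way to its product bond order, and C3-O9 has covered 4% of the way to its product bond order. The travelling oxygen carries a charge of -0.54 e on O9 at the reactant end of the path and a charge of -0.85 e on O9 at the transition state.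

Now look at the whole set: the four forming and breaking bonds have made 49% of their change in bond order on average. For the same four bonds the calculation has a synchronicity of 0.65 at the transition state. Where does that place the saddle point on the path? The blind forecast that the transition state would be central holds: this is a central transition state.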